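`CC(C)C[C:7](/[CH:8]=[N:4]/C)=[CH:1]/[O:3][C:9](C)=O`

N4-C9 is the bond to be made and O3-C9 the bond to be broken in `CC(C)C[C:7](/[CH:8]=[N:4]/C)=[CH:1]/[O:3][C:9](C)=O>>CC(C)C/[C:7](=[CH:8]/[N:4](C)[C:9](C)=O)[CH:1]=[O:3]`. As drawn, from left to right, this step is a 1,5-shift of an acyl group from oxygen to nitrogen. The reactant is a neutral enol acetate with an imine on its alkene. O3 is bonded to the vinylic carbon C1 and to the acetyl carbon C9, which bears a methyl group and a carbonyl oxygen. C1 carries one hydrogen and is double-bonded to C7. C7 bears an isobutyl group and is also bonded to C8, the imine carbon, whose nitrogen N4 carries a methyl group. Three carbons, C1, C7 and C8, separate O3 from N4. The product is an isomer of the reactant, an enamide with an aldehyde on its alkene, and N4 in it is bonded to C8, C9 and its methyl carbon. C8-C7 rises to a double bond and N4-C8 drops to a single bond. C1-O3 rises to a double bond and C7-C1 drops to a single bond. C1, with its hydrogen, is now the aldehyde carbon on C7. The barriers told here are electronic energies, all at B3LYP-D3(BJ)/def2-SVP; barriers are heights above the reactant at its lowest located minimum; no structure was relaxed in a solvent model: each such model acts on the gas-phase geometries as they are. From the gas phase to a conductor-like polarizable continuum model of acetonitrile this step's barrier goes from 13.4 kcal/mol to 10.5 kcal/mol; the shift with the change of medium is -2.9 kcal/mol. Across the 155 steps counted in this class, the median of the shifts is -1.8 kcal/mol, and -2.9 kcal/mol to -0.5 kcal/mol is the span of eight in ten; this step belongs to those counted and lies at the lower edge of that span. Turning to a further step of this class, the class's rule gives that step's barrier in the conductor-like model of acetonitrile as the one in the gas phase less 1.8 kcal/mol; the margin on that is 1.3 kcal/mol, the span's greatest distance from the median; such a margin leaves the continuum model's own error aside; with 1.3 kcal/mol of margin on 1.8 kcal/mol, eight cases of ten share the sign of the shift, while its size runs from -2.9 kcal/mol to -0.5 kcal/mol. Carried out on this step, the rule gives 13.4 kcal/mol less 1.8 kcal/mol, that is 11.6 kcal/mol; the calculation in the conductor-like model of acetonitrile gives 10.5 kcal/mol, so that 1.1 kcal/mol lies between the two, inside the margin; had nothing been taken off, 2.9 kcal/mol would lie between the two.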